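`[CH2:8]=[N+:7]=[N-:1].Fc1cc(F)cc([C:6]#[N:5])c1>>Fc1cc(F)cc([C:6]2=[N:5][N:1]=[N:7][CH2:8]2)c1`

`[CH2:8]=[N+:7]=[N-:1].FC(F)(F)[C:6]#[N:5]>>FC(F)(F)[C:6]1=[N:5][N:1]=[N:7][CH2:8]1`

One class holds both reactions shown: taken from left to right as drawn, either one is a 1,3-dipolar cycloaddition of a diazo compound to a cyano group.

Both members start from the same diazo compound, a chain C8, N7, N1 with a methylene end at C8, and each meets a molecule that carries a cyano group, C6 triple-bonded to N5. Two molecules stand on the left-hand side of each reaction and one on the right-hand side: a five-membered ring of C6, N5, N1, N7 and C8. The right-hand side has two bonds that the left-hand side lacks, C8-C6 and N1-N5, and these close the ring. C8-N7 drops to a single bond. C6-N5, triple on the left-hand side, is double on the right-hand side. The formal charges on N7 and N1 are gone on the right-hand side. The one group that is changed is the substituent on C6, an atom whose bonds change, and it is bonded directly to C6 on both sides of each reaction. In the 3,5-difluorophenyl member, that group is a phenyl ring whose two fluorine atoms stand two ring bonds from the carbon attached to C6. In the trifluoromethyl member, all three fluorine atoms stand on the carbon attached to C6.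

Neither the kind of energy nor the level changes: each number is an electronic reaction energy at B3LYP-D3(BJ)/def2-SVP; right-hand side less left-hand side, taken between the separate, relaxed molecules of the two sides: that is either member's reaction energy; lower means further towards the negative; at 1.0 kcal/mol or less apart, two reaction energies are too close to call; the same structures, those optimised in the gas phase, are used in both media.

In the gas phase, -14.7 kcal/mol is computed as the reaction energy of the 3,5-difluorophenyl member, -18.9 kcal/mol as that of the trifluoromethyl member: a difference of 4.2 kcal/mol, and the trifluoromethyl member lies lower.

The 3,5-difluorophenyl member's reaction energy in a conductor-like polarizable continuum model of toluene amounts to -15.7 kcal/mol, the trifluoromethyl member's to -20.8 kcal/mol: a difference of 5.1 kcal/mol, and the trifluoromethyl member lies lower.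

On paper, the trifluoromethyl member's reaction forwards and the 3,5-difluorophenyl member's backwards add up to an exchange, whose energy is the trifluoromethyl member's reaction energy less the 3,5-difluorophenyl member's.

As the medium changes, the 3,5-difluorophenyl member's reaction energy shifts by -1.0 kcal/mol, the trifluoromethyl member's by -1.9 kcal/mol; the difference between the two changes by 0.9 kcal/mol, from -4.2 kcal/mol to -5.1 kcal/mol.

In this class, where 47 pairs of 39 reactions are counted, a pair's difference changes by a median of 0.5 kcal/mol, against 0.8 kcal/mol for a reaction energy alone, both as sizes; in eight pairs out of ten the change is 1.3 kcal/mol or less; ranking is possible in the gas phase for 38 pairs: in the conductor-like model of toluene the ranking comes out the same in 29, opposite in none, too close to call in 9; that count includes this pair.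

In the case of one more pair from this class, estimate the difference in the conductor-like model of toluene by the one in the gas phase; eight times out of ten the two lie within 1.3 kcal/mol; the ranking is kept in 29 of 38 ranked pairs; for a single reaction energy the median shift is 0.8 kcal/mol, above the difference's 0.5 kcal/mol yet under two times that; agreement between the two settings is counted; the accuracy of the continuum model is a separate matter.

This pair: a change of 0.9 kcal/mol in the difference, within the 1.3 kcal/mol that covers eight pairs in ten; the ranking is the same both times: the trifluoromethyl member lies lower in the gas phase and in the conductor-like model of toluene.

How often such an estimate holds was counted on some computed cases of the class; for further cases it may hold less often.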